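`CC(=O)O[C:2]1=[CH:4][CH2:8]O[CH2:1]1>>CC(=O)O[c:2]1[cH:4][cH:8]o[cH:1]1.[H][H]`

`Clc1ccccc1[C:2]1=[CH:4][CH2:8]O[CH2:1]1>>Clc1ccccc1-[c:2]1[cH:4][cH:8]o[cH:1]1.[H][H]`

Taken from left to right as drawn, each of the two reactions is a loss of dihydrogen from a five-membered ring (a 1,4-elimination across the ring).

The ring and its labels are the same in the acetoxy member and the 2-chlorophenyl member, and the same changes happen to that ring in both. The left-hand side is one molecule: a five-membered ring with one oxygen, two methylene carbons and one carbon-carbon double bond. C1 and C8 are the methylene carbons, joined through the ring oxygen, and the double bond lies between C2 and C4. The right-hand side is two molecules: a furan ring bearing the group, and dihydrogen.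

The new bond is H8-H1. The bonds lost are H8-C8 and C1-H1. In the ring, C4-C2 drops to a single bond, and C8-C4 and C2-C1 each rise to a double bond.

One group is changed. The acetoxy member has an acetoxy group on C2, attached through an oxygen. The 2-chlorophenyl member has a 2-chlorophenyl group on C2, attached through a ring carbon, with the chlorine on the adjacent carbon of that benzene ring. On each side of both reactions, the group stands on C2, an atom whose ring bonds change, and next to C1, which gives up H1. C4 lies between C2 and C8, which gives up H8.

Either member's reaction energy is a difference between the separate, relaxed molecules of the two sides: right-hand side less left-hand side; only the medium changes; the reaction energies stay electronic and at B3LYP-D3(BJ)/def2-SVP; structures are not part of the comparison: reactants and products are the gas-phase ones in both media; lower means further towards the negative; at 1.0 kcal/mol or less apart, two reaction energies are too close to call.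

In the gas phase, 14.7 kcal/mol is computed as the reaction energy of the acetoxy member, 12.8 kcal/mol as that of the 2-chlorophenyl member: a difference of 1.9 kcal/mol, and the 2-chlorophenyl member lies lower.

Taken in a conductor-like polarizable continuum model of acetonitrile, the reaction energy is 14.9 kcal/mol in the acetoxy member's case and 13.1 kcal/mol in the 2-chlorophenyl member's: a difference of 1.8 kcal/mol, and the 2-chlorophenyl member lies lower.

On paper, the 2-chlorophenyl member's reaction forwards and the acetoxy member's backwards add up to an exchange, whose energy is the 2-chlorophenyl member's reaction energy less the acetoxy member's.

The shifts from the gas phase to the conductor-like model of acetonitrile are +0.2 kcal/mol (the acetoxy member) and +0.3 kcal/mol (the 2-chlorophenyl member); the difference reads -1.9 kcal/mol in the gas phase and -1.8 kcal/mol in the conductor-like model of acetonitrile and so changes by 0.1 kcal/mol.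

In this class, where 247 pairs of 215 reactions are counted, signs aside, the median is 1.1 kcal/mol for a reaction energy's shift and 0.2 kcal/mol for a difference's change, and 0.4 kcal/mol bounds the change in eight pairs out of ten; for the 97 pairs that can be ranked in the gas phase, the ranking in the conductor-like model of acetonitrile is the same in 90, reversed in none and too close to call in 7; this pair was itself counted for the class.

Looking ahead to the next pair of this class, no correction is applied: the difference in the gas phase is taken over in the conductor-like model of acetonitrile, and eight times out of ten that misses by 0.4 kcal/mol or less; the lower member stays the lower in 90 of 97 pairs that can be ranked; single reaction energies are shifted at least twice as much, 1.1 kcal/mol against 0.2 kcal/mol in the median; agreement between the two settings is counted; the accuracy of the continuum model is a separate matter.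

This pair's own difference changes by 0.1 kcal/mol between the two settings, within the rule's 0.4 kcal/mol; the 2-chlorophenyl member stays the lower member, in the gas phase and in the conductor-like model of acetonitrile.

How often such an estimate holds was counted on some computed cases of the class; for further cases it may hold less often.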